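Let us begin with what the forecaster had in front of it: the structures, the bonds that change, the level and the medium. No number from the calculation reached it, so it had no energy, no length and no bond order to work with.

We write the step on the board: `C[Se@@:6](=[O:4])[C:7](C)(CC1CC1)[CH3:2]>>C[Se:6][OH:4].C[C:7](CC1CC1)=[CH2:2]`. As drawn, from left to right, this step is a selenoxide syn elimination. Reading the drawing from the left, Se6 carries a methyl group and O4, and it is bonded to C7. C7 bears Se6, C2, a further methyl group and a cyclopropylmethyl group. C2 is itself a methyl carbon, and H2 is one of its hydrogens. On the right stand `C[Se:6][OH:4]` and the alkene `[CH2:2]=[C:7](C)CC1CC1`. The drawing tells us what has to change: H2-O4 forms, H2-C2 breaks, C7-Se6 breaks, Se6-O4 drops to a single bond, and C2-C7 rises to a double bond.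

The forecaster reasoned that the polarised selenium-oxygen bond would make O4 a strong base toward H2. It reasoned that the carbon-selenium bond was long and weak. The forecaster thought that the tertiary centre at C7 would flatten on the way and that this should lower the barrier somewhat. It judged that C2 had no activating group to help the hydrogen transfer along. The forecaster pictured H2 roughly midway between C2 and O4. It expected the bond from C2 to H2 to be stretched and the bond from H2 to O4 to be still long. It expected C7-Se6 to be lengthened but unbroken. The forecaster concluded that the transition state would be central. The forecaster also guessed a height for the barrier and a length for each bond to H2.

Now we turn to the calculation. Between its two ends the path passes a saddle point with a single imaginary frequency of 879i cm-1.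

We start with the bond that H2 leaves. The calculation has H2-C2 measuring 1.10 Å at the reactant end of the path and then H2-C2 measuring 1.29 Å at the transition state. The forecast of 1.35 Å for H2-C2 is 0.06 Å longer than the calculated value and counts as a hit.

Next comes the bond that H2 makes. Here the path ends with H2-O4 measuring 0.98 Å at the product end of the path and passes through H2-O4 measuring 1.33 Å at the transition state. The forecast of 1.30 Å for H2-O4 is 0.03 Å shorter than the calculated value and counts as a hit.

The carbon-selenium bond runs from C7-Se6 measuring 2.05 Å at the reactant end of the path to C7-Se6 measuring 2.58 Å at the transition state.

What moves in the saddle-point vibration? H2-O4 makes up 56% of the stretching of the three forming and breaking bonds in the imaginary mode, and H2-C2 makes up 43% of the stretching of the three forming and breaking bonds in the imaginary mode. For the remaining bond, C7-Se6 makes up 1% of the stretching of the three forming and breaking bonds in the imaginary mode.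

To ask how far each bond has come, we need a yardstick: by bond order is meant the Wiberg bond order in the IAO basis, by charge the IAO charge, at B3LYP-D3(BJ)/def2-SVP. The two bonds to H2 stand at H2-O4 with a bond order of 0.36 at the transition state and H2-C2 with a bond order of 0.54. The bond order of C7-Se6 at the transition state, 0.39, is smaller than that of H2-C2, 0.54. The alkene bond has C2-C7 with a bond order of 1.30 at the transition state.

How far has each bond come on its way? H2-O4 has covered 43% of the way to its product bond order, and H2-C2 has covered 44% of the way to its product bond order. C7-Se6 has covered 50% of the way to its product bond order. On average the three forming and breaking bonds stand at 46% of their change in bond order. On the look of the transition state as a whole: the blind forecast that the transition state would be central holds: the transition state is central. As for the course of the step, the path runs in one stage, and along the path H2-C2 and H2-O4 change together. At the transition state, H2-C2 and H2-O4 are about equally far along.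

Now the charges, atom by atom. On the selenium we read 1.04 e on Se6 at the reactant end of the path and 0.66 e on Se6 at the transition state. On the oxygen we read -0.88 e on O4 at the reactant end of the path and -0.72 e on O4 at the transition state. The hydrogen in transit has 0.15 e on H2 at the reactant end of the path and 0.22 e on H2 at the transition state.

For the energies we need the convention: the setting, unless another is named: electronic energy, ωB97M-V/def2-TZVP//B3LYP-D3(BJ)/def2-SVP, the gas phase, with a barrier measured from the minimum at the reactant end of the path. For the step as a whole the calculation has a -4.5 kcal/mol reaction energy at ωB97M-V/def2-TZVP//B3LYP-D3(BJ)/def2-SVP in the gas phase, in electronic energy, between the minima at the two ends of the path. The climb comes out as a barrier of 25.0 kcal/mol at ωB97M-V/def2-TZVP//B3LYP-D3(BJ)/def2-SVP in the gas phase, in electronic energy, above the minimum at the reactant end of the path. The blind forecast of 21.0 kcal/mol for the barrier in electronic energy above the minimum at the reactant end of the path at ωB97M-V/def2-TZVP//B3LYP-D3(BJ)/def2-SVP in the gas phase lies 4.0 kcal/mol under the calculated value.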